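A: The groups around the reacting atoms can be read straight from the drawing: `[c:2]1c(N(C(c2ccccc2)=O)C[CH:3]=[CH2:7])n[nH]c(=O)c1-c1ccccc1>>c1(-c2c(=O)[nH]nc3[c:2]2[C@H:3]([CH2:7])CN3C(=O)c2ccccc2)ccccc1`. C2 is the ring carbon with the open valence. One of its neighbours bears the phenyl group, the other the amide nitrogen. That nitrogen carries the benzoyl group and the allyl chain.

B: And the alkene?

A: C3 is its inner carbon, joined through a methylene group to the nitrogen. C7 is the terminal methylene.

B: Which bonds change?

A: C3-C2 forms and C7-C3 drops to a single bond. No bond breaks. In the product, C7 holds the open valence. The step is an attack of an aryl radical on an allyl group that makes a five-membered ring.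

B: Do the phenyl group beside C2 and the benzoyl group change any bond?

A: Both keep their bonds in the drawn product.

B: How far apart are C3 and C2 at the transition state, and what has become of the alkene bond there?

A: The transition state has a C3-C2 distance of 2.31 Å at the saddle point, with C7-C3 of length 1.35 Å in the transition state.

B: What lengths belong to the two sides of the step?

A: The optimised structures have a C7-C3 distance of 1.32 Å in the path's first minimum and C7-C3 at 1.49 Å at the product end. The new bond stands as C3-C2 at 1.51 Å at the product end of the path.

B: How high is the barrier, and where does the step finish?

A: On the energies: values are gas-phase free energy (low modes treated after Grimme, 298 K, 1 atm), measured from the path's first minimum. Both geometries and energies were computed with a neural network potential, OrbMol v2. The ring closure has a 4.0 kcal/mol barrier. This step carries a reaction energy that comes to -31.8 kcal/mol between the path's two minima. The path was traced from a single initial conformer. The potential mimics ωB97M-V with def2-TZVPD.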